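`CC(C)(C)[N+:7]([BH3-:5])=[C:2](C)C>>CC(C)(C)[N:7]([BH2:5])[CH:2](C)C`

`C[C:2](C)=[N+:7](c1c(F)c(F)c(F)c(F)c1F)[BH3-:5]>>C[CH:2](C)[N:7](c1c(F)c(F)c(F)c(F)c1F)[BH2:5]`

Read from left to right, both reactions drawn here are of one class: each is a hydride shift from boron to carbon in the Lewis adduct of a borane and an imine.

One group is swapped and the rest of the two drawings is the same: N7 carries a tert-butyl group in the tert-butyl member and a pentafluorophenyl group in the pentafluorophenyl member. In the tert-butyl member, N7 is attached to a carbon bearing three methyl groups. In the pentafluorophenyl member, N7 is attached directly to a six-membered benzene ring with a fluorine on each of its five remaining carbons.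

Each starting molecule is a ready-made adduct. The imine nitrogen N7 is double-bonded to C2, and C2 carries two methyl groups. N7 also holds a boron, B5, with three hydrogens on it, one of them H5. As drawn, N7 has a formal plus charge and B5 a formal minus charge.

The bond changes are the same in both reactions. H5 comes off boron and lands on carbon: B5-H5 breaks and H5-C2 forms. C2-N7 drops to a single bond. The changed group sits on N7, right next to B5 and C2, the two atoms that lose and gain H5. It stays attached to N7 throughout.

In each product, N7 has three neighbours: its group, B5 and C2. B5 now has two hydrogens, and C2 is the central carbon of an isopropyl group, with the former H5 on it. The formal charges are gone from the drawing.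

Both kinds of energy are computed on one set of geometries, optimised at B3LYP-D3(BJ)/def2-SVP, with the harmonic frequencies from there; the two barriers have the same kind of zero: the reactant at its lowest located minimum; at 1.0 kcal/mol or less a gap counts as too close to call; the barriers are given at B3LYP-D3(BJ)/def2-SVP, in the gas phase, all of them; 298.15 K and 1 atm, ideal gas, are the conditions of the free energies.

In electronic energy the barrier is 21.2 kcal/mol for the tert-butyl member and 26.7 kcal/mol for the pentafluorophenyl member; the tert-butyl member's is the lower by 5.5 kcal/mol.

In free energy one finds a barrier of 19.6 kcal/mol for the tert-butyl member and of 27.1 kcal/mol for the pentafluorophenyl member, a gap of 7.5 kcal/mol with the tert-butyl member as the lower.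

The change from electronic energy to free energy moves the tert-butyl member's barrier by -1.6 kcal/mol and the pentafluorophenyl member's by +0.4 kcal/mol; the gap, the pentafluorophenyl member's barrier less the tert-butyl member's, goes from +5.5 kcal/mol to +7.5 kcal/mol: a move of 2.0 kcal/mol.

With 130 pairs of 95 reactions of this class counted, the sizes of the moves have these medians: 0.8 kcal/mol for a barrier, 0.6 kcal/mol for a gap; for eight of ten gaps the move is 1.3 kcal/mol or less; counted over the 83 pairs whose gap is called in electronic energy: the same order in free energy in 74, the other order in none, too close to call in 9; this pair is one of those counted.

Should a further pair of this class come up, carry the gap over from electronic energy to free energy unchanged and allow 1.3 kcal/mol, which covers eight cases of ten; the barriers themselves move somewhat further: 0.8 kcal/mol in the median against 0.6 kcal/mol, less than twice as far; these numbers leave aside how near the harmonic treatment comes to the truth.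

Here the gap moves by 2.0 kcal/mol, which is beyond the allowance of 1.3 kcal/mol; the pair's order holds: the tert-butyl member has the lower barrier in electronic energy and in free energy.

How often such an estimate holds was counted on some computed cases of the class; for further cases it may hold less often.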